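Look at the two reactants as drawn before you think about any number. One is `[CH2:6]=[CH2:5]`, two methylene ends joined by a double bond, with nothing else on C5 or C6. The other is `C[CH2:9][O:4][CH:2]=O`. Its formyl carbon C2 carries one hydrogen and a carbonyl oxygen and is tied through O4 to C9. C9 in turn bears a methyl group and the hydrogen H9.

Which bonds have to change to give `C[CH:9]=[O:4]` and `[CH3:6][CH2:5][CH:2]=O`? C5-C2 forms and C6-H9 forms. H9-C9 breaks and C2-O4 breaks. C9-O4 rises to a double bond, and C5-C6 drops to a single bond. Count the atoms involved, H9, C9, O4, C2, C5 and C6, and you have a ring of six atoms at the transition state.

What would you guess from the drawings alone? A forecaster who saw only the structures expected a costly step. The forecaster reasoned that the alkene has no substituent to polarise or weaken its double bond. It reasoned that the ester linkage at the formyl carbon is strong and that giving it up should add to the price. The forecaster judged the hydrogen on the alkoxy carbon to be only weakly activated. For the geometry, the forecaster thought that the hydrogen transfer should be the further developed of the two new bonds. It expected the new carbon-carbon contact to remain long because the formyl carbon would still be held by its oxygen.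

Now the saddle point itself. How long are the four bonds? The calculation gives 1.32 Å for C6-H9 and 1.89 Å for C5-C2 and 1.36 Å for H9-C9 and 1.53 Å for C2-O4 at the transition state. On the new bond to hydrogen: the forecast of 1.45 Å for C6-H9 came out 0.13 Å too long, which counts as a hit. On the new carbon-carbon bond: the forecast of 2.15 Å for C5-C2 came out 0.26 Å too long.

Lengths of different kinds of bond are awkward to set side by side, and bond orders help you here. A word on what they mean: the charges are IAO charges and the bond orders are of Wiberg's kind, in the IAO basis, at B3LYP-D3(BJ)/def2-SVP on the data set's geometries. How far has each new bond come? By these bond orders, C6-H9 has made 52% of its change in bond order at the transition state, and C5-C2 has made 54% of its change in bond order. On the question of which is further along: the blind forecast that C6-H9 would be further along than C5-C2 at the transition state does not hold: C5-C2 and C6-H9 are about equally far along at the transition state. And the hydrogen's old bond? Here at the transition state, H9-C9 and C6-H9 are about equally far along. The one bond that stands apart is the ester linkage: C2-O4 has made 35% of its change in bond order at the transition state, and at the transition state, C2-O4 is less advanced than C5-C2. Over the whole ring the calculation gives a synchronicity of 0.91 at the transition state, and the saddle point is central.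

Only now do you ask how high the barrier is. The convention for what comes next: unless something else is named, an energy here is an electronic energy at B3LYP-D3/TZVP in the gas phase, and a barrier is counted from the separate reactants, each as the data set optimised it on its own. The energies are the RGD1 data set's own, at B3LYP-D3/TZVP; the set assigned the saddle point to this reaction with a trained classifier and reports no path followed from it at a DFT level; bond orders and charges are ours, at B3LYP-D3(BJ)/def2-SVP on the data set's geometries. For the forward direction the calculation gives a 54.7 kcal/mol barrier in electronic energy at B3LYP-D3/TZVP in the gas phase (above the separate reactants, each as the data set optimised it on its own). Held against that number, the blind forecast of 52.0 kcal/mol for the barrier in electronic energy at B3LYP-D3/TZVP in the gas phase (above the separate reactants, each as the data set optimised it on its own) came out 2.7 kcal/mol too low. How do the two sides compare? The calculation gives a reaction energy of -3.4 kcal/mol in electronic energy at B3LYP-D3/TZVP in the gas phase (between the molecules of the two sides, each as the data set optimised it on its own). For the way back, the calculation gives a 58.1 kcal/mol reverse barrier in electronic energy at B3LYP-D3/TZVP in the gas phase (above the separate products, each as the data set optimised it on its own).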